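`C1C[C:3](=[O+:6][O-:2])C1.CCC(=O)C[SH:7]`

The molecule `[O-:2][O+:6]=[C:3]1CCC1` holds a four-membered carbon ring. C3 belongs to that ring and carries O6, which is bonded in turn to O2; the drawing puts a positive formal charge on O6 and a negative one on O2. Its partner is a thiol in which S7 bears H7 and a methylene carbon, and the two reactions differ in the group on that methylene carbon: a propanoyl group in `CCC(=O)CS`, a 2-fluorophenyl group in `Fc1ccccc1CS`. For the propanoyl member the reaction is drawn as `C1C[C:3](=[O+:6][O-:2])C1.CCC(=O)C[SH:7]>>CCC(=O)C[S:7][C:3]1([O:6][OH:2])CCC1`. Two bonds form, C3-S7 and O2-H7, S7-H7 breaks, and C3-O6 drops to a single bond. The varied group sits on no reacting atom; it stands on the carbon next to S7, which gains one bond and loses another.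

Does a change at that position reach the barrier? Does it reach the bonds at S7, or the transfer of H7 to O2? Where does the step end? Turning to energies, what follows is electronic energy at ωB97M-V/def2-TZVP on geometries from B3LYP-D3(BJ)/def2-SVP in the gas phase, with each barrier counted from the separated molecules, wherever nothing else is named. Between the two thiols, going from the 2-fluorophenyl member to the propanoyl member lowers the barrier in electronic energy above the separated molecules at ωB97M-V/def2-TZVP//B3LYP-D3(BJ)/def2-SVP in the gas phase by 1.2 kcal/mol, from -8.0 kcal/mol to -9.2 kcal/mol.

Next come the two transition states. By bond order is meant the Wiberg bond order in the IAO basis, at B3LYP-D3(BJ)/def2-SVP. The bonds to ask about are those at S7, the atom next to the changed group: C3-S7, which forms, and S7-H7, which breaks, and then O2-H7, the new bond to H7. In the calculation, the two members are about the same in the C3-S7 distance, the O2-H7 distance, the S7-H7 distance, the share of its change in bond order that C3-S7 has made, the share of its change in bond order that O2-H7 has made and the share of its change in bond order that S7-H7 has made, all at the transition state. How evenly does H7 pass from S7 to O2 in each member? Here at the transition state of the 2-fluorophenyl member, O2-H7 and S7-H7 are about equally far along, and O2-H7 and S7-H7 are about equally far along at the transition state of the propanoyl member. As for the position along the path, the transition state is early in both members.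

The step ends at the product, with C3 bearing S7 and O6, and O2 bearing the former H7. For that end point, the reaction energy in electronic energy between the separate, relaxed molecules of the two sides at ωB97M-V/def2-TZVP//B3LYP-D3(BJ)/def2-SVP in the gas phase for the 2-fluorophenyl member, -51.3 kcal/mol, is higher than that for the propanoyl member, -52.9 kcal/mol. A last look goes back to the barriers, where the barrier in electronic energy above the separated molecules at B3LYP-D3(BJ)/def2-SVP in the gas phase for the 2-fluorophenyl member, -13.8 kcal/mol, is higher than that for the propanoyl member, -15.4 kcal/mol.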